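I start with the drawing: `CC[C:3]#[N+:4][CH2-:2].CC[C:7]#[C:5]C>>CC[C:3]1=[N:4][CH2:2][C:7](CC)=[C:5]1C`. The first reactant `[CH2-:2][N+:4]#[C:3]CC` has N4 in the middle, an ethyl group on C3 and a plain methylene at C2. The alkyne `C[C:5]#[C:7]CC` carries a methyl group on C5 and an ethyl group on C7. Two new bonds form, C3-C5 and C2-C7. The second member uses `CC#CCOC` as the alkyne, with the first reactant as before: `CC[C:3]#[N+:4][CH2-:2].COC[C:7]#[C:5]C>>CC[C:3]1=[N:4][CH2:2][C:7](COC)=[C:5]1C`. The one change stands on C7, an atom that gains a bond. Both groups begin with a methylene on C7. Beyond that methylene, the ethyl group ends in a methyl, and the methoxymethyl group ends in an oxygen carrying its methyl.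

The forecaster reasoned that the filled orbital of the first reactant would feed the empty orbital of the alkyne. It expected a dialkyl alkyne to be a poor partner for that. The forecaster judged that the oxygen would pull electrons through the carbon-oxygen bond, and that the ethyl group would give a little. The forecaster expected the methoxymethyl member to have the lower barrier by a small margin.

Unless the sentence names something else, read every energy as electronic energy at ωB97M-V/def2-TZVP on geometries from B3LYP-D3(BJ)/def2-SVP in the gas phase and every barrier as measured from the separated molecules. The blind forecast that the methoxymethyl member would have the lower barrier holds: the barrier in electronic energy above the separated molecules at ωB97M-V/def2-TZVP//B3LYP-D3(BJ)/def2-SVP in the gas phase for the methoxymethyl member, 8.6 kcal/mol, is lower than that for the ethyl member, 11.2 kcal/mol. Concerning the size of the gap, the blind forecast of 1.5 kcal/mol for the gap by which the methoxymethyl member would lie below the other, both barriers taken in electronic energy above the separated molecules at ωB97M-V/def2-TZVP//B3LYP-D3(BJ)/def2-SVP in the gas phase, came out 1.1 kcal/mol too small, which counts as a hit. In the calculation, the barrier in electronic energy above the separated molecules at ωB97M-V/def2-TZVP//B3LYP-D3(BJ)/def2-SVP in the gas phase of the methoxymethyl member lies 2.6 kcal/mol below that of the ethyl member.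

Now the two transition states, set side by side. Charges are IAO charges and bond orders are Wiberg bond orders in the IAO basis, at B3LYP-D3(BJ)/def2-SVP. The group stands on C7. The bond to ask about next is C2-C7, the one that ends on that atom. C2-C7 at the transition state of the ethyl member, 2.49 Å, is shorter than that bond at the transition state of the methoxymethyl member, 2.55 Å. Then comes the other new bond, read within each member. The ethyl member shows 2.46 Å for C3-C5 and 2.49 Å for C2-C7 at the transition state of the ethyl member. C2-C7 and C3-C5 are about equally far along at the transition state of the ethyl member. Turning to the methoxymethyl member, C3-C5 at the transition state of the methoxymethyl member, 2.43 Å, is shorter than C2-C7, 2.55 Å. C3-C5 and C2-C7 are about equally far along at the transition state of the methoxymethyl member.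

The atom that carries the group shows -0.10 e on C7 at the transition state of the ethyl member against -0.12 e on C7 at the transition state of the methoxymethyl member. The two members are about the same in the C3-C5 distance, the charge on C3, the charge on C2 and the charge on C5, all at the transition state. As for the position on the path, the transition state is early in both members.

Where the step ends is a separate question, with the ring products `CCC1=NCC(CC)=C1C` and `CCC1=NCC(COC)=C1C` as the end points. The reaction energy in electronic energy between the separate, relaxed molecules of the two sides at ωB97M-V/def2-TZVP//B3LYP-D3(BJ)/def2-SVP in the gas phase for the ethyl member, -93.8 kcal/mol, is higher than that for the methoxymethyl member, -95.6 kcal/mol. Last, the method used for the geometries gives its own pair of barriers. The barrier in electronic energy above the separated molecules at B3LYP-D3(BJ)/def2-SVP in the gas phase for the methoxymethyl member, 6.0 kcal/mol, is lower than that for the ethyl member, 8.7 kcal/mol.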